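The reaction as drawn is `C[CH2:1][C:7](O)(O)[CH:5]=O>>C[CH:1]=[C:7](O)O.O=[CH2:5]`; in the reactant, two hydroxyl groups sit on C7, a formyl group joins C7 through its carbon C5, and an ethyl group joins C7 through its methylene carbon C1. In this step, as in every member of its class, a carbon-hydrogen bond forms, a carbon-carbon bond breaks, a carbon-hydrogen bond breaks and a carbon-carbon single bond becomes a double bond; the members are steps that start from one molecule, all from two public data sets and recomputed here. Of a structure only the changing bonds, and which of them have an atom in common, decide on membership; 10 non-hydrogen atoms is the largest member's size. The reactant is an aldehyde with a geminal diol carbon next to the carbonyl group, on a chain of four carbons. C7 carries no hydrogen, and C5 carries one, besides its oxygen. C1 carries the terminal methyl group and two hydrogens, one of which is H1. That hydrogen is the one transferred: C1-H1 breaks and C5-H1 forms, which places H1 on the aldehyde carbon. C7-C5 breaks, which separates the aldehyde carbon from the chain, and C7-C1 rises to a double bond. At the saddle point the reacting atoms C1, H1, C5 and C7 form a ring of four atoms. Two molecules emerge. In `C[CH:1]=[C:7](O)O`, a new double bond joins C1, which keeps one hydrogen beside its methyl group, to C7, which bears its two hydroxyl groups beyond that bond. In formaldehyde, `[CH2:5]=O`, C5 bears the former H1 as a new hydrogen beside the one it already had. On geometries from B3LYP-D3(BJ)/def2-SVP throughout: electronic energies in the gas phase, with barriers from the minimum at the reactant end of the path. From B3LYP-D3(BJ)/def2-SVP to ωB97M-V/def2-TZVP this step's barrier goes from 66.4 kcal/mol to 69.3 kcal/mol: by +2.9 kcal/mol. For that change the class's median is +2.7 kcal/mol over 309 steps computed alike; eight of ten lie between +0.1 kcal/mol and +5.4 kcal/mol; this step lies inside that span. To estimate the barrier at ωB97M-V/def2-TZVP of a next step computed alike, take its barrier at B3LYP-D3(BJ)/def2-SVP, add the median of the class and keep 2.7 kcal/mol as allowance; eight of ten or more of the counted steps lay inside. If nothing is added, this step's barrier at B3LYP-D3(BJ)/def2-SVP is 2.9 kcal/mol off the one at ωB97M-V/def2-TZVP; with the median added the sum reads 69.1 kcal/mol and misses by 0.2 kcal/mol: within the allowance. The 309 steps counted include this step.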